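The forecaster's first thought on seeing this reaction, `O(CC(F)(F)F)[C@@:3](/C=C1\NC([C@@H]1[C@H](O)C)=O)([O-:8])[NH2+:5]CCC.c1ccc[nH:11][c:6]1=[O:1]>>[C@H](C)(O)[C@@H]1/C(=C/[C@:3]([NH:5]CCC)(OCC(F)(F)F)[OH:8])NC1=O.c1ccc[n:11][c:6]1[OH:1]`, was that the pyridone would work at both ends. N11 would give H11 to O8, and O1 would take H5 from N5. As drawn, the step is a proton relay by way of 2-pyridone which converts a zwitterionic tetrahedral adduct into the neutral one.

What did the forecaster make of the substrate? It pictured the substrate in the gas phase as a charge-separated species with an alkoxide beside an ammonium centre on C3. Losing that charge separation should release a great deal of energy, and the step should be strongly downhill.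

And how would you get to a barrier from there? The forecaster pictured the partners lying close together at the start, with O8 pulling on H11 and O1 close to H5. Little heavy-atom motion should be needed. The forecaster judged that the barrier should come from pressing the partners closer and stretching the nitrogen-hydrogen bond.

What about the lengths? With so much energy to release, the forecaster expected the transition state to be early for the transfer of H11. N11-H11 should be stretched moderately beyond its normal length. O8-H11 should be long, and the basicity of the alkoxide should keep H11 fairly well shared.

Now you can turn to the calculation. The neural network potential OrbMol v2 provided energies and structures. The scale is gas-phase electronic energy, from the reactant-side minimum; at the reactant end the molecules lie together as one complex.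

For the step as a whole, the calculation gives a -2.9 kcal/mol reaction energy, from one end of the path to the other, the products staying together as one complex. At this level, and from complex to complex, the step is less downhill than the forecaster expected. And the climb? It comes out as a 5.0 kcal/mol barrier. The blind guess of 2.0 kcal/mol for the barrier lies 3.0 kcal/mol under the calculated value. The start is one located arrangement of the partners, in one conformer, which need not be the lowest.

Next, look at the saddle point itself, beginning with H5. On the nitrogen side you find N5-H5 measuring 1.05 Å at the reactant end, then N5-H5 at 1.13 Å in the transition state. On the oxygen side the optimised structures have an H5-O1 distance of 1.41 Å at the transition state, then H5-O1 at 1.00 Å at the path's end.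

How far have the bonds changed? Bond orders are Wiberg values, computed with GFN2-xTB. H5 sits between an N5-H5 bond order of 0.64 at the saddle point and an H5-O1 bond order of 0.24. Around the two carbons C3 and C6 you find a C3-O8 bond order of 1.12 and an O1-C6 bond order of 1.36.

Now H11, which sits between an N11-H11 bond order of 0.36 and an O8-H11 bond order of 0.50. What do its lengths look like? On the side of the ring nitrogen, the computed structures have N11-H11 of length 1.05 Å in the path's first minimum, then N11-H11 at 1.35 Å in the transition state. The guess of 1.17 Å for N11-H11 is 0.18 Å shorter than the calculated value. The oxygen side gives an O8-H11 distance of 0.99 Å at the path's product end, then O8-H11 at 1.15 Å in the transition state. The guess of 1.35 Å for O8-H11 is 0.20 Å longer than the calculated value. The potential approximates ωB97M-V/def2-TZVPD. To agree with DFT on like steps, the energy of the saddle point was lowered by three tenths of a kcal/mol. Zero-point energy is missing from the electronic energies, while a hydrogen moves in this step.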